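`CO[B:2](OC)[CH2:1][C:8]#[CH:5].FC(F)C[CH:7]=[O:3]`

Two methoxy groups sit on the boron atom B2 of `CO[B:2](OC)[CH2:1][C:8]#[CH:5]`, a boronic ester in which the methylene carbon C1 stands between B2 and the alkyne carbon C8, and C5, the far alkyne carbon, bears one hydrogen. In the aldehyde `FC(F)C[CH:7]=[O:3]`, the carbonyl carbon C7 bears one hydrogen and a methylene group, and that methylene group leads to a carbon with two fluorine atoms. The product side holds one molecule, `CO[B:2](OC)[O:3][C@@H:7](CC(F)F)[CH:5]=[C:8]=[CH2:1]`. The step drawn here, read from left to right, is a propargylboration of an aldehyde, in which the far end of the triple bond takes the carbonyl carbon over a ring of six. Two bonds are new on the product side: C5-C7 joins the alkyne end of the boronic ester to the carbonyl carbon, and B2-O3 joins boron to the carbonyl oxygen. C1-B2 is gone. O3-C7 drops to a single bond. C5-C8 drops to a double bond and C8-C1 rises to a double bond; C5, C8 and C1 make up an allene with C8 as its central atom and C1 as its methylene end. C7 is a stereocentre as drawn, with one configuration shown, and it carries O3, C5, a hydrogen and the fluorinated chain. The product is a borate ester: B2 bears three oxygen atoms, O3 among them. Throughout this class two molecules become one; both reaction energies are taken between the separate, relaxed molecules of the two sides, the reactant side's energy being taken off the product side's; the geometries, the harmonic frequencies and the energies all come from one level, B3LYP-D3(BJ)/def2-SVP in the gas phase; free energies are for ideal gases at 298.15 K, each species at 1 atm. This step has an electronic reaction energy of -50.7 kcal/mol; in free energy it stands at -34.8 kcal/mol: a correction of +15.9 kcal/mol. The entropy term alone comes to +13.0 kcal/mol: the product is one molecule where two moved and turned freely, and that motion is now vibration; beside the entropy term stands +2.9 kcal/mol of zero-point energy and thermal enthalpy. Across all classes, over 22,021 computed steps in which two molecules become one (none larger than 28 non-hydrogen atoms), around a median of +18.1 kcal/mol, four in five of the corrections lie from +16.1 kcal/mol to +19.7 kcal/mol; where no class is known, add 18.1 kcal/mol to the electronic reaction energy and keep a margin of 2.0 kcal/mol. That count is mostly of cycloadditions, though, and a whole class of any kind can lie outside its margin, often at about 15 kcal/mol. Narrowed to this class (34 counted steps) the median correction is +15.9 kcal/mol and four in five fall between +14.8 kcal/mol and +16.7 kcal/mol; this step lies inside that range. The reaction energy in free energy of a further step of this class is estimated by its electronic reaction energy plus 15.9 kcal/mol, the margin being 1.1 kcal/mol, that range's farthest reach from its median; neither margin says how accurate a reaction energy is at this level: each measures the spread of the correction. On this step the coarser rule gives -32.6 kcal/mol against -34.8 kcal/mol computed: 2.2 kcal/mol apart, outside the coarser rule's margin of 2.0 kcal/mol. With the class's median, -50.7 kcal/mol plus 15.9 kcal/mol, the estimate for this step, -34.8 kcal/mol, meets the computed value to the tenth; on this step the class's rule is the closer of the two.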